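In the alkene `COC(=O)[C:3](Cl)=[CH2:4]` the two carbons of the double bond carry different groups as drawn: C3 bears a chlorine atom and a methyl ester group, attached through the ester's carbonyl carbon, while C4 is a methylene end with two hydrogens. C3 itself carries no hydrogen. In the peracid `C[C:5](=[O:9])[O:7][OH:6]` the carbonyl carbon C5 bears a methyl group, the doubly bonded oxygen O9 and the singly bonded oxygen O7. O7 is joined to O6, and O6 carries the hydrogen H6, so the oxygen-oxygen bond O6-O7 stands next to the carbonyl group and H6 stands on the terminal oxygen of the chain. The whole step, as drawn, is `COC(=O)[C:3](Cl)=[CH2:4].C[C:5](=[O:9])[O:7][OH:6]>>COC(=O)[C@:3]1(Cl)[CH2:4][O:6]1.C[C:5]([OH:9])=[O:7]`.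

As drawn, from left to right, this step is an epoxidation of an alkene by a peracid (the Prilezhaev reaction).

Three bonds form and two break. Begin at the alkene. C4-O6 forms and C3-O6 forms, and C4-C3 drops to a single bond, so C3, C4 and O6 make up the three-membered ring of the epoxide `COC(=O)[C@:3]1(Cl)[CH2:4][O:6]1`. That product is drawn with one configuration at C3, which still bears the chlorine atom and the methyl ester group, and C4 still carries its two hydrogens. None of the bonds to these groups is on the list of bonds that change. Now to the peracid. O6-O7 breaks, which takes O6 away from the rest of the molecule. O6-H6 breaks and H6-O9 forms, so the hydrogen passes from O6 to the carbonyl oxygen O9 of the same molecule. C5-O9 drops to a single bond and O7-C5 rises to a double bond. The two oxygens on C5 thereby exchange their roles: in the acid `C[C:5](=[O:7])[OH:9]`, O9 carries the hydrogen and O7 is the carbonyl oxygen, while the methyl group on C5 stays in place. All of this is one step, with one saddle point on the path between the two ends. The question for this step is how far its five forming and breaking bonds have come at that saddle point, and where the step stands among others of its class.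

How far a bond has come means the share that it has made of its change in Wiberg bond order between the path's two ends; energies are electronic, at B3LYP-D3(BJ)/def2-SVP, in the gas phase, counted from the complex of the two partners. The barrier comes to 27.4 kcal/mol, the reaction energy to -47.7 kcal/mol. The saddle point has C4-O6 at 1.82 Å (bond order 0.46), C3-O6 at 2.31 Å (bond order 0.20), H6-O9 at 1.64 Å (bond order 0.15), O6-H6 at 1.01 Å (bond order 0.71) and O6-O7 at 1.81 Å (bond order 0.52). On the mean the several forming and breaking bonds have come 29% of their way at the saddle point; the 120 steps of its class computed alike show a median of 28%, eight of ten between 23% and 32%: this step lies inside that span. Halved at the median of their reaction energies, -52.6 kcal/mol, these steps show a median of 27% at the saddle points of the more downhill half and of 29% in the other half: in this class the bonds have come less far at the saddle points of the more downhill steps; this step is of the less downhill half. Its class beside two others computed alike, in the order of their median reaction energies; each gives that median and the median of how far the bonds have come at the saddle points: this step's own class, 120 steps: -52.6 kcal/mol, 28%; 36 steps of the kind a transfer of two hydrogens from an amine borane to an imine: -19.1 kcal/mol, 38%; 46 steps of the kind a 1,3-shift of a silyl group from nitrogen to oxygen: +9.2 kcal/mol, 51%. Within 5 points of the median of this step's class: there lie eight of ten or more of its steps, and so much a next step of the class has to allow for; less far the more downhill that next step is.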